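What happens to the bonds in this step, and what barrier does the calculation give it?

Start with the groups at the reacting atoms in `C[C:6]([CH3:3])=[CH:7][N-:1][N+:5]#[C:8]C1CCCC1>>C[C:6](=[CH2:3])/[CH:7]=[N:1]\[N:5]=[CH:8]\C1CCCC1`: C3 is the carbon of a methyl group on C6, C6 carries another methyl group, and C8 carries a cyclopentyl group. The step drawn here, read from left to right, is a [1,6] shift of hydrogen from a methyl group, cis to the dipole on the far carbon of the vinyl group, to the nitrile carbon of an N-vinyl nitrile imine, giving an azine. This shift is one of two rival steps of this nitrile imine, and this calculation does not show it to beat the other, ring closure to a 4H-pyrazole.

The reactant is a neutral molecule with two formal charges, negative on N1 and positive on N5, and C7, which bears one hydrogen, links C6 to N1. H3 passes from C3 to C8: the bond H3-C3 breaks and the bond H3-C8 forms. C3-C6 rises to a double bond and C6-C7 drops to a single bond. C7-N1 rises to a double bond, and N5-C8, drawn triple in the reactant, drops to a double bond. The product carries no formal charge: it has a methylene end at C3, and C8 bears the former H3 and the cyclopentyl group.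

A barrier is counted from the reactant at its lowest located minimum; the barriers told here are electronic energies, all at B3LYP-D3(BJ)/def2-SVP; every structure stays as optimised in the gas phase; a solvent model changes the energy alone. This step has a barrier of 26.5 kcal/mol in the gas phase and one of 25.4 kcal/mol in a conductor-like polarizable continuum model of acetonitrile, a shift of -1.1 kcal/mol with the change of medium. Taking the 99 counted steps of the class together, the median of the shifts is -0.7 kcal/mol, and -1.1 kcal/mol to -0.3 kcal/mol is the span of eight in ten; this step, itself counted, lies at the lower edge of that span. With a further step of the class in view, take 0.7 kcal/mol off its barrier in the gas phase to estimate the one in the conductor-like model of acetonitrile; the margin that goes with the estimate is 0.4 kcal/mol, the farthest that the span runs from its median; that margin is on the change of medium alone; with 0.4 kcal/mol of margin on 0.7 kcal/mol, eight cases of ten share the sign of the shift, while its size runs from -1.1 kcal/mol to -0.3 kcal/mol: which way is settled, how far is not. Taking this step as the case, 26.5 kcal/mol less 0.7 kcal/mol is 25.8 kcal/mol, while the conductor-like model of acetonitrile gives 25.4 kcal/mol, a distance of 0.4 kcal/mol, inside the margin; with nothing taken off the gap would be 1.1 kcal/mol.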